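`C[C:2](N)([C:7](=O)O)[CH2:8][NH2:9]`

In the reactant as drawn, C2 carries no hydrogen: it bears a methyl group, an amino group, the carboxyl carbon C7 and the methylene carbon C8, and C8 in turn bears the primary amino nitrogen N9. The step as drawn is `C[C:2](N)([C:7](=O)O)[CH2:8][NH2:9]>>C[C:2](N)=[CH2:8].O=[C:7](O)[NH2:9]`. A class here gathers steps in which the same bonds change; in this step a carbon-nitrogen bond forms, a carbon-carbon bond breaks, a carbon-nitrogen bond breaks and a carbon-carbon single bond becomes a double bond; its fellow members are steps that start from one molecule, from two public data sets, recomputed here. For the class it counts which bonds change and which of them share an atom, nothing else in the molecule; no member has more than 10 non-hydrogen atoms. The reactant, `C[C:2](N)([CH2:8][NH2:9])[C:7](=O)O`, is an amino acid with a second amino group on its side chain. Its carboxyl carbon C7 bears a carbonyl oxygen and a hydroxyl group, and C2 is its only carbon neighbour. C8 bears two hydrogens, and so does N9. Two bonds break: C2-C7 and C8-N9. One bond forms: C7-N9. C2-C8 rises to a double bond. At the saddle point the reacting atoms C2, C7, N9 and C8 form a ring of four atoms. One molecule gives two. One product, `[CH2:8]=[C:2](C)N`, is an enamine, in which C2 now bears a double bond to the methylene carbon C8. The other, `[NH2:9][C:7](=O)O`, is a carbamic acid, in which C7 now bears the amino nitrogen N9 where C2 stood on the reactant. The two barriers told here count from the minimum at the reactant end of the path; in this class one molecule passes through the saddle point; all at B3LYP-D3(BJ)/def2-SVP, geometries and harmonic frequencies too, as an ideal gas at 298.15 K and 1 atm. A free energy of activation holds more than the electronic barrier: the changes in zero-point energy and thermal enthalpy, and the entropy change times minus the temperature. This step's barrier goes from 67.6 kcal/mol in electronic energy to 64.3 kcal/mol in free energy: by -3.3 kcal/mol. Taken alone the entropy term amounts to -0.3 kcal/mol; with one molecule, translation is kept and rotation nearly so, and what changes is vibration. The class is counted over 387 steps: their median correction is -1.9 kcal/mol, and four in five of them fall between -3.4 kcal/mol and -0.8 kcal/mol; the step told here lies inside that range. Taking 1.9 kcal/mol off the electronic barrier of each of these steps gave the one in free energy to within 1.5 kcal/mol in at least four cases in five: the margin to keep. For this step the median correction gives 65.7 kcal/mol, the computed barrier 64.3 kcal/mol: a gap of 1.4 kcal/mol, inside the margin.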